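Student: How high is the barrier for moving the dimethylamino group from carbon to nitrogen in this molecule, and how long are the two partial bonds at the saddle point?

Tutor: Here is the problem as it is set. The reaction is `[H]/N=[C:4](/[CH:9]=[N:2]/C)[N:1](C)C>>C[N:2]([CH:9]=[C:4]=N)[N:1](C)C`. Wanted are the barrier above the reactant and the lengths of N1-N2 and N1-C4 at the transition state.

The saddle point and the energies are the RGD1 data set's: electronic energies at B3LYP-D3/TZVP in the gas phase, each side as the set optimised it. The set assigned the saddle point to this reaction with a trained classifier and reports no path followed from it at a DFT level. Bond orders (Wiberg, IAO basis) and IAO charges are ours, at B3LYP-D3(BJ)/def2-SVP on the set's geometries.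

Now the solution, beginning with the drawn structures. In the reactant N1, which bears two methyl groups, is bonded to C4. C4 is bonded to C9, and C9 is doubly bonded to N2. In the product N1 is bonded to N2. The bond N1-N2 forms and the bond N1-C4 breaks. The bond C4-C9 rises to a double bond, and C9-N2 drops to a single bond. The reacting atoms N1, C4, C9 and N2 make a ring of four atoms at the transition state.

How high should the climb be? The forecaster reasoned that an imine nitrogen is a poor electrophile and that the two nitrogen lone pairs would repel each other. It reasoned that a strong carbon-nitrogen bond would be traded for a weak nitrogen-nitrogen bond. The forecaster expected a climb above that of ordinary pericyclic reactions.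

The calculation gives a barrier of 84.1 kcal/mol above the reactant. On the barrier: the blind forecast of 47.0 kcal/mol for the barrier lies 37.1 kcal/mol under the calculated value. For the two sides the calculation gives a 43.5 kcal/mol reaction energy. The way back has a 40.6 kcal/mol reverse barrier above the product.

What of the ring itself? The forecaster expected both partial bonds to be long and alike in length.

The calculated saddle point shows N1-N2 at 1.78 Å and N1-C4 at 1.57 Å at the transition state. On the forming bond: the forecast of 1.95 Å for N1-N2 is 0.17 Å longer than the calculated value. On the breaking bond: the forecast of 1.95 Å for N1-C4 is 0.38 Å longer than the calculated value. On how far each has changed: N1-N2 stands at 67% of its change in bond order, and N1-C4 stands at 26% of its change in bond order.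

Answer: a barrier of 84.1 kcal/mol above the reactant at B3LYP-D3/TZVP; N1-N2 at 1.78 Å and N1-C4 at 1.57 Å at the transition state.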